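Two molecules are drawn: a five-membered carbon ring with two conjugated double bonds and a chlorine on one end of that diene, and an aldehyde that carries a trifluoromethyl group. The whole reaction is `Cl[C:2]1=[CH:6][CH:8]=[CH:7]C1.FC(F)(F)[CH:3]=[O:1]>>FC(F)(F)[C@@H:3]1[C@:2]2(Cl)C[C@@H:7]([CH:8]=[CH:6]2)[O:1]1`. Two bonds form, C2-C3 and C7-O1, and the product is a bicycle with an oxygen in one of its bridges. In the pieces of the drawing, partner A is `Cl[C:2]1=[CH:6][CH:8]=[CH:7]C1`, which bears C2, C6, C7 and C8, and partner B is `[O:1]=[CH:3]C(F)(F)F`, which bears O1 and C3. The reacting atoms make a ring of six atoms at the transition state, and its shape is exo. For the starting point of the computed path, at the reactant end of the path the two partners lie side by side in one complex.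

In e, and in the order reactant end of the path, transition state, product end, the labelled atoms bear these IAO charges, at B3LYP-D3(BJ)/def2-SVP: C2 -0.02, -0.02, 0.02; C6 -0.18, -0.10, -0.14; C8 -0.16, -0.15, -0.16; C7 -0.14, 0.01, 0.08; C3 0.22, 0.09, 0.04; O1 -0.33, -0.44, -0.40.

C3 is the aldehyde carbon, next to the trifluoromethyl group, and O1 is the oxygen double-bonded to it; on the way to the transition state C3 and O1 have become more negative by 0.13 e and 0.11 e: the two largest such shifts among the labelled atoms. C7 is the diene end that bears a hydrogen and sits beside the ring methylene group, the carbon that meets O1, and on the way to the transition state C7 has become more positive by 0.15 e: the largest such shift among the labelled atoms. For the chlorinated ring taken whole, the calculation finds that partner A as a whole bears a net charge of +0.30 e at the transition state: it has given up that much negative charge to the other partner.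

Once more in the order reactant end of the path, transition state, product end, the bonds that change have these Wiberg orders (IAO basis, at B3LYP-D3(BJ)/def2-SVP): C2-C3 0.01, 0.47, 0.93; C7-O1 0.00, 0.33, 0.90; C6-C8 1.12, 1.49, 1.90; C2-C6 1.72, 1.29, 1.00; C8-C7 1.81, 1.39, 1.00; C3-O1 1.95, 1.43, 0.97.

C2 is the ring carbon that holds the chlorine, and its new bond runs to the aldehyde carbon; C2-C3 makes up 65% of the stretching of the two forming bonds in the transition state's imaginary mode (478i cm-1): the largest share.

Reactant end of the path, transition state, product end: in that order, the sum of the Wiberg orders of the changing bonds that end at one atom: C3 (C2-C3 and C3-O1): 1.96, 1.90, 1.90, all three within 0.10 of each other; O1 (C7-O1 and C3-O1): 1.95, 1.76, 1.87, the transition state's the lowest of the three; C7 (C7-O1 and C8-C7): 1.81, 1.72, 1.90, the transition state's neither the lowest nor the highest of the three by as much as 0.10.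

For the joining of the carbonyl group to the diene ends, the computed result is a barrier in electronic energy above the separated molecules at ωB97M-V/def2-TZVP//B3LYP-D3(BJ)/def2-SVP in the gas phase that comes to 16.5 kcal/mol.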